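`Clc1cccc([N:3]=[N+:6]=[N-:5])c1.C/[CH:4]=[CH:9]/C=O`

Five reacting atoms make up the ring in which the bonds change: N3, N6 and N5 of the azide chain, and C4 and C9 of the carbon-carbon double bond. The reaction as drawn is `Clc1cccc([N:3]=[N+:6]=[N-:5])c1.C/[CH:4]=[CH:9]/C=O>>C[C@H:4]1[N:3](c2cccc(Cl)c2)[N:6]=[N:5][C@@H:9]1C=O`. The step drawn here, read from left to right, is a 1,3-dipolar cycloaddition of an azide to an alkene.

On the left, the azide chain hangs on a benzene ring that also bears a chlorine atom. N3 is the chain atom bonded to that ring, N6 is the central atom with the formal positive charge, and N5 is the terminal atom with the formal negative charge. In the alkene, C4 bears a methyl group and C9 bears a carbonyl group, and the two groups are drawn trans across the double bond.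

On the right stands a single molecule with a new ring of five atoms. That ring runs from N3 through N6, N5, C9 and C4 back to N3. N3 keeps the chlorinated benzene ring, C4 keeps the methyl group, and C9 keeps the carbonyl group. Two bonds form, N3-C4 and N5-C9. C4-C9 drops to a single bond, and N3-N6 drops to a single bond. N5-N6 is drawn double on both sides. On the right, N6 and N5 carry no formal charge. At the transition state the carbonyl group on C9 is s-cis: its oxygen lies on the same side of its bond to C9 as the double bond C4-C9.

The setting, unless another is named: electronic energy, B3LYP-D3(BJ)/def2-SVP, the gas phase, with a barrier measured from the complex of the two partners. Bond orders are Wiberg bond orders in the IAO basis and charges are IAO charges. The path runs in one stage.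

The bonds to watch along the path are N3-C4 and N5-C9. 2% into the stretch of the path in which the bonds change, the electronic energy at B3LYP-D3(BJ)/def2-SVP in the gas phase stands at 8.6 kcal/mol above the complex of the two partners; N3-C4 is 2.49 Å long (bond order 0.07), N5-C9 is 2.72 Å long (0.04).

Where does the transition state lie? 45% of the stretch of the path in which the bonds change lies before the transition state. How high does it stand? The calculation gives a 17.5 kcal/mol barrier at B3LYP-D3(BJ)/def2-SVP in the gas phase, in electronic energy, above the complex of the two partners, and a 22.4 kcal/mol barrier at ωB97M-V/def2-TZVP//B3LYP-D3(BJ)/def2-SVP in the gas phase, in electronic energy, above the complex of the two partners. How far have the two forming bonds come there? At the transition state the two forming bonds stand, on average, at 35% of their change in bond order; under 40% counts as early and over 60% as late, so it is early; the per cent of the stretch measures something else, the place on the way.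

Next, N3, C4, N5 and C9 are again the atoms to look at. 97% into the stretch of the path in which the bonds change, the electronic energy at B3LYP-D3(BJ)/def2-SVP in the gas phase stands at 11.2 kcal/mol below the complex of the two partners; N3-C4 is 1.55 Å long (bond order 0.90), N5-C9 is 1.60 Å long (0.90). The point at 97% of that stretch is not the path's end: its energy stands 7.0 kcal/mol above the minimum at the product end of the path. The step comes out with a -18.2 kcal/mol reaction energy at B3LYP-D3(BJ)/def2-SVP in the gas phase, in electronic energy, between the minima at the two ends of the path.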